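A: The forecaster saw the structures, the bonds that change, the level, the medium and what was asked. It saw no number of the calculation.

B: Then start with the structures.

A: The reaction as drawn is `C[CH:7]([N:8](N)[CH:9]=[CH2:4])[CH3:6]>>C[CH:7]=[CH2:6].N/[N:8]=[CH:9]\[CH3:4]`. In the reactant `[CH2:4]=[CH:9][N:8](N)[CH:7](C)[CH3:6]`, C7 carries N8 and two methyl carbons, and one of those carbons is C6. H6 is one of the hydrogens on C6. N8 carries an amino group and the vinyl carbon C9, and C9 is double-bonded to the terminal carbon C4.

B: And what changes on paper?

A: C4-H6 forms, and C6-H6 and C7-N8 break. C7-C6 rises to a double bond, N8-C9 rises to a double bond, and C9-C4 drops to a single bond. The atoms H6, C6, C7, N8, C9 and C4 make up the ring of six at the transition state. Two fragments leave the reaction, `C=CC` and `C/C=N\N`.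

B: How did the forecaster get from there to a barrier?

A: The forecaster reasoned that the hydrogen would have to pass through a weakly bound arrangement as C7-N8 stretched. Help should come from the nitrogen lone pair, which would delocalize into the vinyl fragment as C7-N8 lengthened. The amino nitrogen should add donation to the developing imine character. The secondary carbon C7 should stabilize partial positive or radical character at the breaking end. The forecaster concluded that these effects would bring the barrier below that of a purely hydrocarbon fragmentation of this kind.

B: And the geometry of the transition state?

A: The forecaster pictured C7-N8 stretched beyond its normal length yet still unbroken. It expected the hydrogen to stand about midway in its transfer. The forecaster reasoned that the cleavage of C7-N8 and the hydrogen transfer would have come about equally far. It concluded that the transition state would be central.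

B: Now the calculation. Take the carbon-nitrogen bond.

A: The path opens with a C7-N8 distance of 1.47 Å at the reactant end of the path. The optimised transition state has a C7-N8 distance of 2.31 Å at the transition state. The forecast of 2.00 Å for C7-N8 came out 0.31 Å too short.

B: What about the migrating hydrogen?

A: On the side it leaves, the path opens with a C6-H6 distance of 1.10 Å at the reactant end of the path, and the transition state has a C6-H6 distance of 1.28 Å at the transition state. On the side it reaches, the path closes with a C4-H6 distance of 1.10 Å at the product end of the path, and the transition state has a C4-H6 distance of 1.59 Å at the transition state. The forecast of 1.45 Å for C4-H6 came out 0.14 Å too short.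

B: Which atoms move in the motion across the saddle?

A: The calculation finds a single imaginary frequency of 902i cm-1. C4-H6 makes up 55% of the stretching of the three forming and breaking bonds in the imaginary mode, and C6-H6 makes up 43% of the stretching of the three forming and breaking bonds in the imaginary mode. C7-N8 makes up 2% of the stretching of the three forming and breaking bonds in the imaginary mode. The path has a single stage.

B: How high is the climb?

A: A word on the energies comes here: unless something else is named, an energy here is an electronic energy at M06-2X/def2-TZVP on geometries from B3LYP-D3(BJ)/def2-SVP in the gas phase, and a barrier is counted from the minimum at the reactant end of the path. For the whole step the calculation gives a 12.1 kcal/mol reaction energy in electronic energy between the minima at the two ends of the path at M06-2X/def2-TZVP//B3LYP-D3(BJ)/def2-SVP in the gas phase. The climb comes out as a barrier of 58.8 kcal/mol in electronic energy above the minimum at the reactant end of the path at M06-2X/def2-TZVP//B3LYP-D3(BJ)/def2-SVP in the gas phase. The blind forecast of 40.0 kcal/mol for the barrier in electronic energy above the minimum at the reactant end of the path at M06-2X/def2-TZVP//B3LYP-D3(BJ)/def2-SVP in the gas phase came out 18.8 kcal/mol too low.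

B: How far have the bonds come at the transition state?

A: One definition is needed for that: by bond order is meant the Wiberg bond order in the IAO basis, by charge the IAO charge, at B3LYP-D3(BJ)/def2-SVP. Compared directly, the bond order of C7-N8 at the transition state, 0.30, is smaller than that of C6-H6, 0.59. Around them the skeleton has a C7-C6 bond order of 1.36 at the transition state, an N8-C9 bond order of 1.50 and a C9-C4 bond order of 1.39.

B: And the charge on the nitrogen?

A: The path opens with a charge of -0.09 e on N8 at the reactant end of the path, and the transition state has a charge of -0.22 e on N8 at the transition state.

B: Give me the progress of the three bonds that form or break.

A: On that count, C7-N8 stands at 69% of its change in bond order, and C6-H6 stands at 39% of its change in bond order. C4-H6 stands at 33% of its change in bond order. The three forming and breaking bonds have made 47% of their change in bond order on average, and the calculation gives a synchronicity of 0.77 at the transition state. The blind forecast that the transition state would be central holds: this is a central transition state.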